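`C[C:8]#[N+:6][CH2-:9].C[C:3]#[C:2]Br`

Look at the reaction as drawn and read off what sits on the reacting atoms: a methyl group on C8, another on C3, a bromine atom on C2, and C9 as a methylene end, all in `C[C:8]#[N+:6][CH2-:9].C[C:3]#[C:2]Br>>C[C:8]1=[N:6][CH2:9][C:3](C)=[C:2]1Br`. As drawn, from left to right, this step is a 1,3-dipolar cycloaddition of a nitrile ylide to an alkyne.

What do you see in the nitrile ylide, `C[C:8]#[N+:6][CH2-:9]`? C8 carries its methyl group and is triply bonded to the nitrogen N6, which has the formal positive charge. N6 is joined to C9, and C9 has the formal negative charge. So the two ends of this molecule are C8 and C9, with N6 between them.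

And the alkyne, `C[C:3]#[C:2]Br`? Its two carbons carry different groups: C2 has the bromine atom and C3 has the methyl group. Each of them has a triple bond to the other and one substituent, and neither bears a hydrogen.

Which bonds must change? Two new bonds form, each joining an end of the ylide to an end of the alkyne. Which end goes to which? C8-C2 forms, linking the methyl-bearing carbon of the ylide to the bromine-bearing carbon of the alkyne. C9-C3 forms, linking the methylene end to the methyl-bearing carbon of the alkyne. The C2-C3 triple bond is drawn as a double bond on the right-hand side.

What is new in the product, `C[C:8]1=[N:6][CH2:9][C:3](C)=[C:2]1Br`? It has a five-membered ring of C8, N6, C9, C3 and C2, with a carbon-nitrogen double bond in it, and the formal charges are gone.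

Gas phase, electronic energies, barriers from the separated molecules; the geometries come from B3LYP-D3(BJ)/def2-SVP. Between B3LYP-D3(BJ)/def2-SVP and B3LYP-D3(BJ)/def2-TZVP this step's barrier moves by +1.5 kcal/mol: from 6.1 kcal/mol to 7.6 kcal/mol. Its class, 50 steps computed alike, has a median of +1.6 kcal/mol for that change, with eight of ten from +1.3 kcal/mol to +2.2 kcal/mol: this step lies inside that span. In eight of ten or more of these steps the class's median, added to the barrier at B3LYP-D3(BJ)/def2-SVP, gave the barrier at B3LYP-D3(BJ)/def2-TZVP to within 0.6 kcal/mol: on a next step of the class computed alike allow for that much. On this step itself 6.1 kcal/mol with the median added gives 7.7 kcal/mol, 0.1 kcal/mol from the 7.6 kcal/mol at B3LYP-D3(BJ)/def2-TZVP: within that allowance; without the median added the miss is 1.5 kcal/mol; this step is one of the 50 steps counted.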